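One molecule goes in and three come out, so how far has each of the breaking bonds come at the single saddle point? I read the reaction first: `C/[N:7]=[C:9](/[CH:6]=[O:8])[NH2:2]>>[O+:8]#[C-:6].C[N+:7]#[C-:9].[NH3:2]`. C9 is the hub. It carries the amino nitrogen N2, the formyl carbon C6 and the imine nitrogen N7. C6 carries H6 and the oxygen O8. For ammonia to appear, H6 has to end up on N2. I commit to the list. N2-H6 forms. C6-H6 breaks. C9-N2 breaks. C9-C6 breaks. What remains of C9 and N7 is the methyl isocyanide, and what remains of C6 and O8 is carbon monoxide. The reacting atoms N2, H6, C6 and C9 close a ring of four atoms at the saddle point. Now I need numbers.

The data set of Grambow, Pattanaik and Green reports no path followed down from this saddle point; it checked that the motion of the imaginary mode fits the bonds that change. The saddle point and the energies at B97-D3/def2-mSVP are the set's: electronic energies in the gas phase, each side as the set optimised it, the molecules of a side together as one complex. Ours, at B3LYP-D3(BJ)/def2-SVP on the set's geometries, are the bond orders (Wiberg, IAO basis), the IAO charges and any energy named at that level.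

I begin with the geometry. The optimised saddle point has lengths of 1.20 Å for N2-H6 and 1.62 Å for C9-N2 and 1.58 Å for C6-H6 and 1.73 Å for C9-C6 at the transition state. For scale I put beside them a C6-H6 distance of 1.11 Å in the reactant and a C9-C6 distance of 1.50 Å. How is the hydrogen shared between its two partners? The bond orders show N2-H6 with a bond order of 0.53 at the transition state and C6-H6 with a bond order of 0.33. Next, the two bonds that hold C9. I find C9-N2 with a bond order of 0.79 and C9-C6 with a bond order of 0.79. In shares of change: C6-H6 has made 65% of its change in bond order, and C9-C6 has made 21% of its change in bond order. That gives me a ranking I can write down: at the transition state, C6-H6 is further along than C9-C6. The same question for the new bond against the amine bond: N2-H6 is further along than C9-N2 at the transition state. Where does the whole picture stand between the two sides? On average the four forming and breaking bonds stand at 44% of their change in bond order at the transition state, and this is a central transition state. Now the energies. How high is the climb? The calculation finds a 77.3 kcal/mol barrier above the reactant. Next comes a reaction energy that comes to 31.8 kcal/mol. For the way back there remains a 45.5 kcal/mol reverse barrier above the products' complex.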